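Take a look at this reaction, and start with the groups that sit on the reacting atoms: `FC(F)(F)[C:3]#[N+:4][S-:7].CS[CH:2]=[CH2:8]>>CS[C@@H:2]1[S:7][N:4]=[C:3](C(F)(F)F)[CH2:8]1`. As drawn, from left to right, this step is a 1,3-dipolar cycloaddition of a nitrile sulfide to an alkene.

What do you have on the left? One molecule, `FC(F)(F)[C:3]#[N+:4][S-:7]`, is a short chain: a trifluoromethyl group on C3, C3 triply bonded to N4, and N4 bonded to the terminal sulfur S7. N4 carries a formal positive charge and S7 a formal negative one. The other molecule, `[CH2:8]=[CH:2]SC`, is methyl vinyl sulfide: C2 carries a methylthio group and one hydrogen, and it is double-bonded to C8, a methylene end. And on the right? The product, `CS[C@H:2]1[CH2:8][C:3](C(F)(F)F)=[N:4][S:7]1`, is a five-membered ring of one sulfur, one nitrogen and three carbons, with no formal charges. Which bonds are new? C3-C8 forms and joins the nitrile carbon to the methylene end. S7-C2 forms and joins the terminal sulfur to the carbon with the methylthio group. Which bonds are gone? As a link between its two atoms, none. C8-C2 drops to a single bond, and C3-N4 goes from triple on the left to double on the right. In the product, C2 has four different neighbours: you are looking at a stereocentre, drawn with one configuration.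

By reaction energy is meant the difference between the separate, relaxed molecules of the two sides; electronic energies in the gas phase are used throughout; the geometries come from B3LYP-D3(BJ)/def2-SVP and stay the same at both levels. For this step the calculation gives a reaction energy of -56.7 kcal/mol at B3LYP-D3(BJ)/def2-SVP and of -64.6 kcal/mol at ωB97M-V/def2-TZVP; the shift is -7.9 kcal/mol. Over 792 counted steps of this class, the same change of level shifts the reaction energy by -7.6 kcal/mol in the median, by -9.4 kcal/mol to -6.3 kcal/mol in eight of ten; this step is among those counted and lies inside that span. As to a further step of the class, the class's rule gives that step's reaction energy at ωB97M-V/def2-TZVP as the one at B3LYP-D3(BJ)/def2-SVP less 7.6 kcal/mol, with a margin of 1.8 kcal/mol, that span's farthest reach from its median; what the margin covers is the shift's spread among the counted steps, not the error of either level. On this step: -56.7 kcal/mol less 7.6 kcal/mol gives -64.3 kcal/mol, against -64.6 kcal/mol at ωB97M-V/def2-TZVP; the difference, 0.3 kcal/mol, is inside the margin.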